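Let us look at what sits on the reacting atoms in `COC(=O)[C:7](C)=[N+:3]=[N-:4].C[C:8]#[C:9]C(F)(F)F>>COC(=O)[C@:7]1(C)[N:3]=[N:4][C:8](C)=[C:9]1C(F)(F)F`. In the diazo ester, C7 carries a methyl group and the ester group, and N4 stands at the end of the diazo unit. In the alkyne, C8 carries a methyl group. C9 carries the group we vary: trifluoromethyl in the drawing, hydroxymethyl in the alkyne `C[C:8]#[C:9]CO`. We see two bonds form, C7-C9 and N4-C8, and a ring of five atoms closes. C7-N3 drops to a single bond, and the C9-C8 triple bond becomes a double bond. The one change therefore sits directly on an atom that gains a new bond, and next to C8, the alkyne end of the other new bond.

What should that change do? The forecaster reasoned that the trifluoromethyl group would pull down the pi orbital of the alkyne. It expected a tighter interaction with the diazo ester from that. The hydroxymethyl group should leave the orbital gap to the dipole large. The forecaster thought that the ester would dampen this gain by making the dipole less nucleophilic. It reasoned that the regiochemistry as drawn would not use the polarization to the fullest. The forecaster judged that the orbital effect would outweigh these penalties. It concluded that the trifluoromethyl member would have the lower barrier.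

Unless something else is named, barriers are counted from the separated molecules and given in electronic energy, in the gas phase, at ωB97M-V/def2-TZVP//B3LYP-D3(BJ)/def2-SVP. As for the order of the two members, the blind forecast that the trifluoromethyl member would have the lower barrier holds: the barrier in electronic energy above the separated molecules at ωB97M-V/def2-TZVP//B3LYP-D3(BJ)/def2-SVP in the gas phase for the trifluoromethyl member, 15.2 kcal/mol, is lower than that for the hydroxymethyl member, 18.2 kcal/mol. The blind forecast of 2.0 kcal/mol for the gap by which the trifluoromethyl member would lie below the other, both barriers taken in electronic energy above the separated molecules at ωB97M-V/def2-TZVP//B3LYP-D3(BJ)/def2-SVP in the gas phase, came out 1.0 kcal/mol too small, which counts as a hit. Going from the trifluoromethyl group to the hydroxymethyl group on C9, the barrier in electronic energy above the separated molecules at ωB97M-V/def2-TZVP//B3LYP-D3(BJ)/def2-SVP in the gas phase of the hydroxymethyl member lies 3.0 kcal/mol above that of the trifluoromethyl member. For comparison, the barrier in electronic energy above the separated molecules at B3LYP-D3(BJ)/def2-SVP in the gas phase for the trifluoromethyl member, 10.5 kcal/mol, is lower than that for the hydroxymethyl member, 14.1 kcal/mol.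

Now we look at the two transition states, and we begin with what our terms mean: bond orders are Wiberg bond orders in the IAO basis and charges are IAO charges, at B3LYP-D3(BJ)/def2-SVP. The transition state is early in both members. We have two forming bonds to ask about, C7-C9 on the changed atom and N4-C8 beside it. The two members are about the same in the mean share of their change in bond order that the two forming bonds have made, the charge on C7, the charge on N4 and the synchronicity, all at the transition state. Where the step ends, the reaction energy in electronic energy between the separate, relaxed molecules of the two sides at ωB97M-V/def2-TZVP//B3LYP-D3(BJ)/def2-SVP in the gas phase for the trifluoromethyl member, -52.4 kcal/mol, and that for the hydroxymethyl member, -51.9 kcal/mol, are about the same.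

Back on the alkyne, the atom to ask about is C9, which carries the group we changed. The charge on C9 at the transition state of the hydroxymethyl member, -0.11 e, is more positive than that at the transition state of the trifluoromethyl member, -0.17 e. Its neighbour C8 carries the methyl group and takes the new bond to N4. The charge on C8 at the transition state of the trifluoromethyl member, 0.01 e, is more positive than that at the transition state of the hydroxymethyl member, -0.06 e. Does the barrier go with the charge on C8 at the transition state?

In this pair the lower barrier in electronic energy above the separated molecules at ωB97M-V/def2-TZVP//B3LYP-D3(BJ)/def2-SVP in the gas phase goes with the more positive charge on C8 at the transition state.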